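I start at the reactant end of the path, with two separate molecules on the left of the drawing: `C=C/[CH:2]=[N+:1](\C)[CH2-:6].CO[C:9]#[C:3]C>>C=C[C@H:2]1[N:1](C)[CH2:6][C:3](C)=[C:9]1OC`. The one written at the far left is built around N1. That nitrogen carries a methyl group and a formal positive charge, and it is double-bonded to C2, which bears a vinyl group and one hydrogen. Its third neighbour is C6, a methylene end with a formal negative charge. The other molecule is an alkyne: C9 and C3 share the triple bond, C9 bears a methoxy group and C3 bears a methyl group. As drawn, from left to right, this step is a 1,3-dipolar cycloaddition of an azomethine ylide to an alkyne.

Now read the right-hand side. C2-C9 is a new bond and C6-C3 is a new bond, so a five-membered ring closes through N1, C2, C9, C3 and C6. The vinyl group stays on C2, the methoxy group on C9 and the methyl group on C3. C2-N1 drops to a single bond, and C9 and C3 are left with a double bond between them, inside the new ring. N1 and C6 are neutral on this side. What I want from the calculation is the height of the climb and the way the two new bonds are made.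

For the numbers, unless something else is named, an energy here is an electronic energy at B3LYP-D3(BJ)/def2-SVP in the gas phase, and a barrier is counted from the complex of the two partners. For the bonds, the charges are IAO charges and the bond orders are of Wiberg's kind, in the IAO basis. Look at the atoms of the two new bonds, C2 with C9 and C6 with C3: 3% into the stretch of the path in which the bonds change, the electronic energy at B3LYP-D3(BJ)/def2-SVP in the gas phase stands at 6.5 kcal/mol above the complex of the two partners; C2-C9 is 2.75 Å long (bond order 0.05), C6-C3 is 2.82 Å long (0.06).

How high is the climb from the complex? The calculation finds a barrier above the complex of the two partners, in electronic energy at B3LYP-D3(BJ)/def2-SVP in the gas phase that comes to 8.8 kcal/mol. Right beside it stands a barrier above the complex of the two partners, in electronic energy at ωB97M-V/def2-TZVP//B3LYP-D3(BJ)/def2-SVP in the gas phase that comes to 8.8 kcal/mol.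

Where on the path does the transition state lie? 28% of the stretch of the path in which the bonds change lies before the transition state. How far have the two new bonds got by then? The two forming bonds have made 19% of their change in bond order at the transition state, on average: by that measure (under 40% early, over 60% late) it is early; where it lies on the way, in per cent of the stretch, is another measure. And does C6-C3 or C2-C9 have the lead at that point? At the transition state, C6-C3 and C2-C9 are about equally far along.

Do the two bonds change together along the path, or one after the other? Along the path C6-C3 and C2-C9 change together. Along the path the bonds change in one stage. Where does each bond reach the middle of its change? C2-C9 reaches half of its change at 54% of the stretch of the path in which the bonds change, and C6-C3 reaches half of its change at 51% of that stretch.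

Now look again at C2-C9 and C6-C3: 48% into the stretch of the path in which the bonds change, the electronic energy at B3LYP-D3(BJ)/def2-SVP in the gas phase stands at 3.6 kcal/mol above the complex of the two partners; C2-C9 is 2.22 Å long (bond order 0.41), C6-C3 is 2.22 Å long (0.46). At 48% of that stretch the path is not yet at its end: the energy there lies 76.9 kcal/mol above the minimum at the product end of the path. For the whole step, the calculation gives a -73.3 kcal/mol reaction energy between the minima at the two ends of the path, in electronic energy at B3LYP-D3(BJ)/def2-SVP in the gas phase.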